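`O=[C:1]1[C@H:7]2[CH:4]=[C:9](F)[C@@H:6]([O:10]1)[C:5](c1cccs1)=[CH:3]2`

Notes to self on this step. C6 carries the lactone oxygen O10 and sits between C9, which bears the fluorine, and C5, which bears the thiophene ring. The other bridgehead, C7, is joined to the carbonyl carbon C1 and to the two alkene carbons C4 and C3. C4 shares its double bond with C9, and C3 shares its double bond with C5.

The step as drawn: `O=[C:1]1[C@H:7]2[CH:4]=[C:9](F)[C@@H:6]([O:10]1)[C:5](c1cccs1)=[CH:3]2>>O=[C:1]=[O:10].F[c:9]1[cH:4][cH:7][cH:3][c:5](-c2cccs2)[cH:6]1`. As drawn, from left to right, this step is a retro-Diels-Alder loss of carbon dioxide from the bicyclic adduct of a 2-pyrone and an alkyne.

The two bonds that break are C7-C1 and C6-O10. C1 leaves with O10 and its carbonyl oxygen as carbon dioxide. The ring that keeps C7 and C6 ends as the benzene ring carrying the fluorine and the thiophene ring.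

From the structures, the forecaster expected no intermediate and a single transition state for both bonds, so the path should run in one stage. The forecaster reasoned that C6-O10 was the weaker and more polar bond. A positive charge developing at C6 would spread over the conjugated framework, and O10 would keep electron density. C7-C1 was expected to lag for want of such polar help, and C6-O10 should change earlier along the path. The forecaster reasoned that carbon dioxide plus a benzene ring would lie far below the lactone. A step that strongly downhill should reach its transition state early, with only modest stretching of the two bonds. The forecaster inferred a barrier height from that same payoff.

Two conventions for everything below: barriers are counted from the minimum at the reactant end of the path; unless something else is named they are given in electronic energy, in the gas phase, at B3LYP-D3(BJ)/def2-SVP. Bond orders are Wiberg bond orders in the IAO basis and charges are IAO charges.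

How many stages does the path have? The blind forecast that the path would run in one stage holds: along the path the bonds change in one stage.

Where does the transition state lie? The transition state comes at 35% of the stretch of the path in which the bonds change. Look at C7-C1 and C6-O10 there: at 35% of the stretch of the path in which the bonds change the electronic energy at B3LYP-D3(BJ)/def2-SVP in the gas phase is 16.9 kcal/mol above the minimum at the reactant end of the path, with C7-C1 at 1.75 Å (bond order 0.64), C6-O10 at 1.91 Å (0.47). C6-O10 is further along than C7-C1 at the transition state. The blind forecast that the transition state would be early holds: judged by how far the bond changes have come at the transition state, 39% on average (under 40% early, over 60% late), the transition state is early; the per cent of the stretch says where it lies on the way, which is another measure.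

Do the two bonds change together or one after the other? The blind forecast that C6-O10 would change before C7-C1 along the path has the numbers leaning in its favour: they put C6-O10 ahead, though not by enough on every measure for a firm call.

Now the height of the saddle point. The calculation gives a 21.3 kcal/mol barrier in electronic energy above the minimum at the reactant end of the path at ωB97M-V/def2-TZVP//B3LYP-D3(BJ)/def2-SVP in the gas phase. Beside it stands a 16.9 kcal/mol barrier in electronic energy above the minimum at the reactant end of the path at B3LYP-D3(BJ)/def2-SVP in the gas phase. The blind forecast of 27.0 kcal/mol for the barrier in electronic energy above the minimum at the reactant end of the path at B3LYP-D3(BJ)/def2-SVP in the gas phase came out 10.1 kcal/mol too high.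

Now back to C7-C1 and C6-O10: at 99% of the stretch of the path in which the bonds change the electronic energy at B3LYP-D3(BJ)/def2-SVP in the gas phase is 26.3 kcal/mol below the minimum at the reactant end of the path, with C7-C1 at 2.38 Å (bond order 0.07), C6-O10 at 2.37 Å (0.02). The point at 99% of that stretch is not the path's end: its energy stands 28.6 kcal/mol above the minimum at the product end of the path. The step has a -54.9 kcal/mol reaction energy in electronic energy between the minima at the two ends of the path at B3LYP-D3(BJ)/def2-SVP in the gas phase.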